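The diene `[CH2:1]=[CH:3]/[CH:8]=[CH:7]/Cl` carries a chlorine atom on C7, one end of its four-carbon chain, while the other end, C1, is an unsubstituted methylene carbon. Its partner `O=C1CC[CH:4]=[C:2]1Br` is a five-membered ring ketone whose ring double bond joins C4 and C2. C2 bears the bromine atom and sits next to the carbonyl carbon; C4 bears a hydrogen atom and is joined to a ring methylene group.

What has to happen is read from the product `O=C1CC[C@@H:4]2[CH2:1][CH:3]=[CH:8][C@H:7](Cl)[C@:2]12Br`. C1-C4 forms and C7-C2 forms, so a new six-membered ring is fused onto the old five-membered one. C3-C8 rises to a double bond. C1-C3 drops to a single bond, C8-C7 drops to a single bond, and C4-C2 drops to a single bond. The reacting atoms form a ring of six atoms at the transition state, and its shape is endo.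

How high is the saddle point, and against what is it counted? A convention comes before any value: energies are given in electronic energy at ωB97M-V/def2-TZVP//B3LYP-D3(BJ)/def2-SVP in the gas phase, unless something else is named, and a barrier is counted from the separated molecules.

Under that convention, the climb is a barrier in electronic energy above the separated molecules at ωB97M-V/def2-TZVP//B3LYP-D3(BJ)/def2-SVP in the gas phase that comes to 19.1 kcal/mol.

What changes if the two molecules are allowed to meet before the count begins? The calculation then finds a barrier in electronic energy above the complex of the two partners at ωB97M-V/def2-TZVP//B3LYP-D3(BJ)/def2-SVP in the gas phase that comes to 22.3 kcal/mol.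

How far apart do the two zeros lie at the level of the geometry itself? There, counted from the complex of the two partners the barrier in electronic energy at B3LYP-D3(BJ)/def2-SVP in the gas phase is 5.9 kcal/mol higher than counted from the separated molecules. One caution: in a basis of this size each partner borrows the other's basis functions once the two are close, which lowers the complex and the transition state by a few kcal/mol against the separated molecules (basis-set superposition).

What do other levels make of the same geometries? Set side by side, with the saddle point and the minima on both sides kept as optimised at B3LYP-D3(BJ)/def2-SVP, the barrier in electronic energy above the separated molecules in the gas phase comes to 10.8 kcal/mol at B3LYP-D3(BJ)/def2-SVP, 15.0 kcal/mol at M06-2X/6-31G(d), 15.8 kcal/mol at ωB97X-D/def2-SVP and 19.1 kcal/mol at ωB97M-V/def2-TZVP. Taken against the geometry's own level, going from B3LYP-D3(BJ)/def2-SVP to M06-2X/6-31G(d)//B3LYP-D3(BJ)/def2-SVP, in electronic energy in the gas phase, raises the barrier, counted from the separated molecules, by 4.2 kcal/mol. Likewise, going from B3LYP-D3(BJ)/def2-SVP to ωB97X-D/def2-SVP//B3LYP-D3(BJ)/def2-SVP, in electronic energy in the gas phase, raises the barrier, counted from the separated molecules, by 5.0 kcal/mol.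

What does a surrounding medium do to the climb? For the first toluene model, going from the gas phase to a conductor-like polarizable continuum model of toluene at B3LYP-D3(BJ)/def2-SVP, in electronic energy, moves the barrier, counted from the separated molecules, by 0.1 kcal/mol, which counts as about the same. For the other toluene model, going from the gas phase to the SMD (solvation model based on density) continuum model of toluene at B3LYP-D3(BJ)/def2-SVP, in electronic energy, raises the barrier, counted from the separated molecules, by 1.2 kcal/mol. Turning to acetonitrile, going from the gas phase to a conductor-like polarizable continuum model of acetonitrile at B3LYP-D3(BJ)/def2-SVP, in electronic energy, moves the barrier, counted from the separated molecules, by 0.2 kcal/mol, which counts as about the same. Finally, going from the gas phase to the SMD (solvation model based on density) continuum model of acetonitrile at B3LYP-D3(BJ)/def2-SVP, in electronic energy, moves the barrier, counted from the separated molecules, by 0.6 kcal/mol, which counts as about the same.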